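Student: When `C=C(C)C=O` and `C1=CC1` join, what happens inside the ring, and in what sequence?

Begin with the ring of atoms in which the bonds change. Write the reaction with labels, `C[C:4](=[CH2:9])[CH:5]=[O:6].C1[CH:7]=[CH:2]1>>C[C:4]1=[CH:5][O:6][C@@H:2]2C[C@@H:7]2[CH2:9]1`, and walk round it: C9, C4, C5, O6, C2, C7, and back to C9. These six reacting atoms close a ring at the transition state, and its shape is endo. Four of the atoms come from `C[C:4](=[CH2:9])[CH:5]=[O:6]`, where a methylene end C9 is doubly bonded to C4, C4 carries a methyl group and is singly bonded to C5, and C5 is the carbon of the aldehyde group with O6 on it. The other two, C7 and C2, are the doubly bonded carbons of the three-membered ring `C1[CH:7]=[CH:2]1`.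

Now read off what has to change to reach `C[C:4]1=[CH:5][O:6][C@@H:2]2C[C@@H:7]2[CH2:9]1`. C9-C7 forms and O6-C2 forms; these are the two new bonds. Inside the first molecule, C9-C4 drops to a single bond, C4-C5 rises to a double bond, and C5-O6 drops to a single bond. In the small ring, C7-C2 drops to a single bond, and the three-membered ring itself stays in the product, joined along that edge to the new six-membered ring.

The drawings leave some questions open. How high is the barrier? Where on the path does the transition state lie? Do the carbon-carbon bond and the carbon-oxygen bond close together, or one after the other? And where do the atoms stand when the path is close to its product end?

Two conventions come ahead of any number. For the energies, what follows is electronic energy at B3LYP-D3(BJ)/def2-SVP in the gas phase wherever nothing else is named, with each barrier counted from the complex of the two partners. For the bonds, bond orders are Wiberg bond orders in the IAO basis and charges are IAO charges.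

Start with the height of the climb. The calculation finds a barrier of 10.0 kcal/mol in electronic energy above the complex of the two partners at B3LYP-D3(BJ)/def2-SVP in the gas phase. On the same geometries, a second treatment of the energy returns a barrier of 14.6 kcal/mol in electronic energy above the complex of the two partners at ωB97M-V/def2-TZVP//B3LYP-D3(BJ)/def2-SVP in the gas phase.

As for its place on the way from reactants to product, the transition state comes at 36% of the stretch of the path in which the bonds change.

Now move past the top and look at both new contacts side by side, the one at the methylene end and the one at the oxygen. In the computed path, at 52% of the stretch of the path in which the bonds change the electronic energy at B3LYP-D3(BJ)/def2-SVP in the gas phase is 5.9 kcal/mol above the complex of the two partners, with C9-C7 at 1.92 Å (bond order 0.64), O6-C2 at 2.15 Å (0.38). Compare the two lengths and the two bond orders for yourself; they belong to the same instant of the same motion.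

That leads to your question about sequence. Along the path C9-C7 changes before O6-C2. Whether this means a pause on the way is a separate matter, and on that the path runs in one stage.

What remains is the product end. Look once again at the same two contacts, and at the energy relative to where the partners started: at 97% of the stretch of the path in which the bonds change the electronic energy at B3LYP-D3(BJ)/def2-SVP in the gas phase is 37.1 kcal/mol below the complex of the two partners, with C9-C7 at 1.55 Å (bond order 0.97), O6-C2 at 1.57 Å (0.88).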